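In the step `C1[CH:7]=[CH:5][CH:9]=[CH:2]1.CC[CH:6]=[S:4]>>CC[C@H:6]1[C@H:7]2C[C@H:2]([CH:9]=[CH:5]2)[S:4]1`, an ethyl group and a hydrogen sit on C6, the carbon of the carbon-sulfur double bond, while S4 bears no group at all. C7 and C2, the ends of the diene, each stand next to one methylene carbon, which links them in a five-membered ring. The step drawn here, read from left to right, is a hetero-Diels-Alder reaction of a diene with a thiocarbonyl compound. Partner A is `[CH:5]1=[CH:7]C[CH:2]=[CH:9]1`, which bears C2, C5, C7 and C9, and partner B is `CC[CH:6]=[S:4]`, which bears S4 and C6.

Two bonds have to form, C7-C6 and C2-S4. In the product drawing, C5-C9 rises to a double bond, C7-C5 and C9-C2 drop to single bonds, and C6-S4 drops to a single bond. How long are the two new contacts at the transition state, and how far has each bond come? Which partner gives up electrons, and what does it cost to bend each one into shape?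

At the transition state the reacting atoms form a ring of six atoms, in the exo form. The optimised structure has lengths of 2.24 Å for C7-C6 and 2.60 Å for C2-S4 at the transition state. The new bonds finish with a C7-C6 distance of 1.57 Å at the product end of the path and a C2-S4 distance of 1.89 Å. Bond orders are Wiberg bond orders in the IAO basis and charges are IAO charges, at B3LYP-D3(BJ)/def2-SVP. In this structure, C7-C6 stands at 35% of its change in bond order at the transition state, and C2-S4 stands at 29% of its change in bond order. The two forming bonds have made 32% of their change in bond order on average, and this is an early transition state. Inside partner A the calculation has C5-C9 with a bond order of 1.36 at the transition state, C7-C5 with a bond order of 1.47 and C9-C2 with a bond order of 1.51. Partner B retains C6-S4 with a bond order of 1.52. Along the path the bonds change in one stage.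

Which way do electrons move? Partner A has given up 0.18 e of charge at the transition state, and partner B has taken up 0.18 e of charge at the transition state. For the sulfur atom the path runs from -0.04 e on S4 at the reactant end of the path to -0.12 e on S4 at the transition state. As for the two orbital pairings, the gap from the HOMO of partner B to the LUMO of partner A at B3LYP-D3(BJ)/def2-SVP, 5.4 eV, is larger than the gap from the HOMO of partner A to the LUMO of partner B at B3LYP-D3(BJ)/def2-SVP, 3.9 eV.

Now the energies. What follows is electronic energy at ωB97M-V/def2-TZVP on geometries from B3LYP-D3(BJ)/def2-SVP in the gas phase wherever nothing else is named, with each barrier counted from the separated molecules. For the bending of the partners, the electronic distortion energy of partner A at B3LYP-D3(BJ)/def2-SVP in the gas phase, 10.8 kcal/mol, is larger than that of partner B, 6.5 kcal/mol. The two bent partners meet with an electronic interaction energy of -16.4 kcal/mol between the two distorted partners at the transition state at B3LYP-D3(BJ)/def2-SVP in the gas phase.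

How high is the climb? The calculation gives a 6.5 kcal/mol barrier at ωB97M-V/def2-TZVP//B3LYP-D3(BJ)/def2-SVP in the gas phase, in electronic energy, above the separated molecules. The step ends with a reaction energy of -32.6 kcal/mol at ωB97M-V/def2-TZVP//B3LYP-D3(BJ)/def2-SVP in the gas phase, in electronic energy, between the separate, relaxed molecules of the two sides.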